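Reaction `CC(=O)/[CH:9]=[N+:2](/C)[O-:6].COC(=O)[CH:8]=[CH2:5]>>COC(=O)[C@@H:8]1[C@@H:9](C(C)=O)[N:2](C)[O:6][CH2:5]1` has two bonds to make, C9-C8 and O6-C5, and two double bonds, C9-N2 and C8-C5, to turn into single bonds. As drawn, from left to right, this step is a 1,3-dipolar cycloaddition of a nitrone to an alkene. The nitrone supplies a chain of three atoms: C9, N2 and O6. C9 carries one hydrogen and an acetyl group and is doubly bonded to N2. N2 carries a methyl group and a formal positive charge. O6 is singly bonded to N2 and carries a formal negative charge. The alkene is methyl acrylate, which supplies the two doubly bonded carbons C8 and C5. C8 carries one hydrogen and the methyl ester group, attached through the ester's carbonyl carbon, whereas C5 is a methylene end with two hydrogens. The labels pair the ends of the two molecules: C9 meets C8, the alkene carbon with the ester group, and O6 meets the methylene end C5. The N2-O6 bond is drawn single on both sides of the arrow. At the saddle point the reacting atoms form a ring of five atoms, and the transition state is endo. The product is an isoxazolidine, a saturated ring of five atoms in which N2 and O6 are neighbours. Its formal charges are gone: N2 is a neutral ring nitrogen, and O6 is a neutral ring oxygen bonded to C5. C9 now bears the acetyl group and C8 the ester group, on adjacent ring carbons, and both are drawn as stereocentres with a defined configuration. The carbonyl groups of the acetyl and ester substituents are drawn unchanged, and the methyl group stays on N2. The geometries come from B3LYP-D3(BJ)/def2-SVP; the barriers, electronic energies in the gas phase, count from the separated molecules. +5.3 kcal/mol: by so much this step's barrier moves from B3LYP-D3(BJ)/def2-SVP, 3.2 kcal/mol, to B3LYP-D3(BJ)/def2-TZVP, 8.5 kcal/mol. Among the 299 steps of its class computed alike the median move is +5.5 kcal/mol; between +4.3 kcal/mol and +6.6 kcal/mol lie eight of ten: this step lies inside that span. In eight of ten or more of these steps the class's median, added to the barrier at B3LYP-D3(BJ)/def2-SVP, gave the barrier at B3LYP-D3(BJ)/def2-TZVP to within 1.2 kcal/mol: on a next step of the class computed alike allow for that much. For this step the sum is 8.7 kcal/mol and the barrier at B3LYP-D3(BJ)/def2-TZVP 8.5 kcal/mol: 0.2 kcal/mol apart, within the allowance.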